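`n1s[c:6]([c:4]2ncc(cc12)-c1ccc(c(OC)c1)OC)[N:1]1[CH2:7][CH2:3][N:5]([CH2:8][CH2:2]1)C(C)=O`

An acetyl group sits on N5, and a fused aromatic core sits on N1, joined through the C6-N1 bond. C6 belongs to the isothiazole ring, bonded to its sulfur and to C4, a fusion carbon that also carries the pyridine nitrogen. A dimethoxyphenyl group hangs from the far side of the pyridine ring. Here is the molecule: `n1s[c:6]([c:4]2ncc(cc12)-c1ccc(c(OC)c1)OC)[N:1]1[CH2:7][CH2:3][N:5]([CH2:8][CH2:2]1)C(C)=O`. The part that folds is the piperazine ring, running N1-C2-C8-N5-C3-C7 and back to N1, with the acetyl group and the core riding on its opposite nitrogens. The step is a piperazine ring passing out of its chair. Here is where the figures come from. The source of the geometries and energies is OrbMol v2, which is a neural network potential. The drawing leaves several things open. Where does the ring go from the chair? Does N1 stay pyramidal along the way, or does the total of its angles climb early? How far has the ring's pucker moved by the transition state? Does the C6-N1 bond turn with the ring, and how far from flat does it stray? How tall is the barrier, and where does the end lie against the start? The two minima are a chair and a boat-like form. The potential stands in for ωB97M-V with def2-TZVPD. Now the shape at each point, starting with the nitrogen that carries the core. At the transition state the total of the bond angles around N1 comes to 360°; it is about 350° in the chair and about 360° in the boat-like form. At the saddle point the ring's puckering amplitude comes to 0.58 Å; it is 0.55 Å in the chair and 0.71 Å in the boat-like form. C6-N1 turns as well on the way. The departure from flat about C6-N1 measures about 5° at the transition state. Now the energies. Barriers start from the starting minimum, as gas-phase electronic energy. A barrier of 7.2 kcal/mol separates the chair from the transition state. The path started from one initial conformer. The end lies 2.7 kcal/mol above the start. A barrier of 4.5 kcal/mol for the way back completes the count. Other ways out of this chair, and the other chair, were not computed.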